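Which groups sit on or next to the reacting atoms in `C[S@:3](=O)[O:7][CH2:8][C:5](C1OCCO1)=[CH2:9]>>C[S@@:3](=O)([CH2:9][C:5](C1OCCO1)=[CH2:8])=[O:7]`? S3 carries a methyl group, a doubly bonded oxygen and O7, and O7 links it to the methylene carbon C8. C8 is bonded to C5. C5 bears a dioxolane ring, attached through the ring carbon that lies between the two ring oxygens, and a double bond to the terminal methylene carbon C9. As drawn, from left to right, this step is a [2,3] rearrangement of an allyl sulfinate to an allyl sulfone.

Which bonds change? The new bond C9-S3 forms and C8-O7 breaks. C9-C5 drops to a single bond, C5-C8 rises to a double bond, and O7-S3 rises to a double bond.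

Which atoms make up the ring at the saddle point? S3, O7, C8, C5 and C9 form a ring of five atoms there.

What is new in the product `[CH2:8]=[C:5]([CH2:9][S:3](C)(=O)=[O:7])C1OCCO1`? S3 now bears two doubly bonded oxygens and a carbon substituent, C9, which is a methylene group linking sulfur to C5. C8 is the new terminal methylene carbon.

Electronic energies in the gas phase, barriers from the reactant at its lowest located minimum; both levels on geometries from B3LYP-D3(BJ)/def2-SVP.

From M06-2X/def2-TZVP to ωB97M-V/def2-TZVP this step's barrier goes from 36.7 kcal/mol to 35.7 kcal/mol: by -1.0 kcal/mol. In its class, 38 steps computed alike, the same change comes to -1.4 kcal/mol in the median and to between -1.8 kcal/mol and -1.1 kcal/mol in eight of ten: this step lies over the upper end of that span. The barrier at ωB97M-V/def2-TZVP of a next step computed alike is estimated by its barrier at M06-2X/def2-TZVP with the class's median added, give or take 0.4 kcal/mol: in the class itself that held for eight of ten or more of the steps. If nothing is added, this step's barrier at M06-2X/def2-TZVP is 1.0 kcal/mol off the one at ωB97M-V/def2-TZVP; adding the median gives 35.3 kcal/mol and leaves 0.4 kcal/mol: within the allowance; the allowance is the greater distance from the median to an end of the span, so a step past the end nearer the median may still lie within it. The 38 steps counted do not include this step.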